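Which bonds are new and which are reduced in the step `[CH:9]#[N+:4][NH-:3].C1C[C:6](=[O:7])C1>>C1C[C:6]2(C1)[NH:3][N:4]=[CH:9][O:7]2`, and where does this step stand in its class?

On the left, `[CH:9]#[N+:4][NH-:3]` has one hydrogen on C9 and one on N3, with a formal positive charge on the central N4 and a formal negative charge on N3. Its partner `[O:7]=[C:6]1CCC1` is cyclobutanone: C6 is the carbonyl carbon, flanked by two methylene groups of a four-membered ring, and O7 is its oxygen. The step drawn here, read from left to right, is a 1,3-dipolar cycloaddition of a nitrile imine to a carbonyl group. The product `[CH:9]1=[N:4][NH:3][C:6]2(CCC2)[O:7]1` carries no formal charges and holds a five-membered ring of C9, O7, C6, N3 and N4. C9-O7 forms, joining the terminal carbon of the first molecule to the carbonyl oxygen, and N3-C6 forms, joining the terminal nitrogen to the carbonyl carbon. Nothing breaks outright: C9-N4 drops to a double bond and O7-C6 drops to a single bond. C6 is the spiro atom shared by the new ring and the four-membered ring, with O7, N3 and the two methylene groups as its neighbours.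

The energies are electronic, in the gas phase; both levels are run on one set of geometries, from B3LYP-D3(BJ)/def2-SVP; a reaction energy is the difference between the separate, relaxed molecules of the two sides. This step's reaction energy reads -43.3 kcal/mol at B3LYP/def2-SVP and -48.0 kcal/mol at B3LYP-D3(BJ)/def2-SVP: the reaction energy shifts by -4.7 kcal/mol. Over 67 counted steps of this class, shifts run from -8.0 kcal/mol to -4.3 kcal/mol in eight cases of ten, with a median of -6.0 kcal/mol; this step, one of those counted, lies inside that span. For a further step of this class, the estimate of the reaction energy at B3LYP-D3(BJ)/def2-SVP is the value at B3LYP/def2-SVP less 6.0 kcal/mol, give or take 2.0 kcal/mol (how far the span above reaches from its median); what the margin covers is the shift's spread among the counted steps, not the error of either level. For this step the rule yields -43.3 kcal/mol less 6.0 kcal/mol, that is -49.3 kcal/mol, where B3LYP-D3(BJ)/def2-SVP gives -48.0 kcal/mol, a gap of 1.3 kcal/mol, inside the margin.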